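On the left of `O=[c:3]1[o:7][c:2](-c2ccccc2)[n:8][n:1]1-c1ccncc1>>O=[C:3]=[O:7].c1ccc([C:2]#[N+:8][N-:1]c2ccncc2)cc1` stands a five-membered ring made of N1, C3, O7, C2 and N8. C2 carries a phenyl group and sits between O7 and N8. N1 carries a pyridine ring, bonded through the ring carbon opposite the pyridine nitrogen, and its neighbours in the five-membered ring are N8 and C3. C3 carries an exocyclic oxygen as a carbonyl group and sits between N1 and O7.

Which bonds have to go? Reading across the arrow, C2-O7 breaks and N1-C3 breaks. C3 leaves with O7 and the carbonyl oxygen as carbon dioxide. The remaining chain runs from the phenyl group through C2, N8 and N1 to the pyridine ring, with a triple bond drawn between C2 and N8, a positive formal charge on N8 and a negative formal charge on N1. As drawn, from left to right, this step is a loss of carbon dioxide from a 1,3,4-oxadiazol-2(3H)-one to a nitrile imine.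

How high is the saddle point of this step, and what energy separates the two sides? The saddle point and the minima on both sides were optimised at B3LYP-D3(BJ)/def2-SVP, and each further level below is a single point on those geometries. Energies are given in electronic energy at B3LYP-D3(BJ)/def2-SVP in the gas phase, unless something else is named, and a barrier is counted from the reactant at its lowest located minimum. The saddle point of the step stands at a barrier in electronic energy above the reactant at its lowest located minimum at B3LYP-D3(BJ)/def2-SVP in the gas phase that comes to 52.8 kcal/mol. The two sides of the arrow are separated by a reaction energy of 42.7 kcal/mol in electronic energy between the separate, relaxed molecules of the two sides at B3LYP-D3(BJ)/def2-SVP in the gas phase.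

What comes out when the functional stays and the basis set changes? The single points return a barrier in electronic energy above the reactant at its lowest located minimum at B3LYP-D3(BJ)/6-31G(d)//B3LYP-D3(BJ)/def2-SVP in the gas phase that comes to 53.4 kcal/mol. Going from B3LYP-D3(BJ)/def2-SVP to B3LYP-D3(BJ)/6-31G(d)//B3LYP-D3(BJ)/def2-SVP, in electronic energy in the gas phase, moves the barrier, counted from the reactant at its lowest located minimum, by 0.6 kcal/mol, which counts as about the same. For the two sides, the calculation has a reaction energy of 43.9 kcal/mol in electronic energy between the separate, relaxed molecules of the two sides at B3LYP-D3(BJ)/6-31G(d)//B3LYP-D3(BJ)/def2-SVP in the gas phase.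

Now the basis set stays and the functional changes: what does M06-2X/6-31G(d) give? The saddle point carries a barrier in electronic energy above the reactant at its lowest located minimum at M06-2X/6-31G(d)//B3LYP-D3(BJ)/def2-SVP in the gas phase that comes to 61.7 kcal/mol. Going from B3LYP-D3(BJ)/def2-SVP to M06-2X/6-31G(d)//B3LYP-D3(BJ)/def2-SVP, in electronic energy in the gas phase, raises the barrier, counted from the reactant at its lowest located minimum, by 8.9 kcal/mol. The two sides stand apart by a reaction energy of 50.8 kcal/mol in electronic energy between the separate, relaxed molecules of the two sides at M06-2X/6-31G(d)//B3LYP-D3(BJ)/def2-SVP in the gas phase.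

What remains is ωB97X-D/def2-SVP, which shares its basis set with the level of the optimisation. What barrier and reaction energy stand there? The single point on the saddle point gives a barrier in electronic energy above the reactant at its lowest located minimum at ωB97X-D/def2-SVP//B3LYP-D3(BJ)/def2-SVP in the gas phase that comes to 60.6 kcal/mol. Going from B3LYP-D3(BJ)/def2-SVP to ωB97X-D/def2-SVP//B3LYP-D3(BJ)/def2-SVP, in electronic energy in the gas phase, raises the barrier, counted from the reactant at its lowest located minimum, by 7.9 kcal/mol. For the two sides, the computed value is a reaction energy of 49.5 kcal/mol in electronic energy between the separate, relaxed molecules of the two sides at ωB97X-D/def2-SVP//B3LYP-D3(BJ)/def2-SVP in the gas phase. Outside that comparison, ωB97M-V/def2-TZVP, which benchmarks usually find more accurate, gives this step a barrier of 59.2 kcal/mol and a reaction energy of +47.1 kcal/mol on the same geometries.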